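`Fc1ccccc1[C:9]#[N+:1][S-:8].CS[C:5]#[CH:7]>>CS[c:5]1[c:9](-c2ccccc2F)[n:1][s:8][cH:7]1`

`Fc1ccccc1[C:9]#[N+:1][S-:8].FC(F)(F)[C:5]#[CH:7]>>Fc1ccccc1-[c:9]1[n:1][s:8][cH:7][c:5]1C(F)(F)F`

As drawn, from left to right, either reaction is a 1,3-dipolar cycloaddition of a nitrile sulfide to an alkyne.

The methylthio member and the trifluoromethyl member share one nitrile sulfide, a three-atom chain in which C9 is drawn triple-bonded to N1, which bears a formal positive charge, and N1 is singly bonded to S8, which bears a formal negative charge. C9 also carries a phenyl ring with a fluorine on the ring carbon next to the point of attachment. That fluorophenyl group and the three-atom chain are identical in both reactions. Each partner is a terminal alkyne, with C5 triple-bonded to C7 and a hydrogen on C7. In both reactions two bonds form, C9-C5 and S8-C7, and none breaks as drawn. The triple bonds C9-N1 and C5-C7 remain as bonds of the new ring. The one group that is changed sits on C5: a methylthio group, joined through its sulfur, in the methylthio member, and a trifluoromethyl group, joined through its carbon, in the trifluoromethyl member. It stands directly on an atom that gains a bond. Each product is an isothiazole, a five-membered ring of three carbons, a nitrogen and a sulfur. Around that ring, S8 is bonded to N1 and C7; C9 carries the fluorophenyl group, C5 the varied group, and C7 its hydrogen.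

The geometries come from the gas phase for both media; the numbers compared are electronic energies at B3LYP-D3(BJ)/def2-SVP; the zero of both barriers is the separated molecules; a gap is called only where it is larger than 1.0 kcal/mol. The methylthio member comes to a barrier of 5.6 kcal/mol in the gas phase, the trifluoromethyl member to one of 2.8 kcal/mol, a gap of 2.8 kcal/mol with the trifluoromethyl member as the lower. In a conductor-like polarizable continuum model of toluene, the methylthio member has a barrier of 6.8 kcal/mol and the trifluoromethyl member one of 4.0 kcal/mol, a gap of 2.8 kcal/mol with the trifluoromethyl member as the lower. Set against the gas phase, the conductor-like model of toluene moves the methylthio member's barrier by +1.2 kcal/mol and the trifluoromethyl member's by +1.2 kcal/mol; the gap, the trifluoromethyl member's barrier less the methylthio member's, stays at -2.8 kcal/mol: unchanged to the tenth. With 343 pairs of 273 reactions of this class counted, a single barrier moves by a median of 1.2 kcal/mol, the gap of a pair by a median of 0.1 kcal/mol, signs left aside; eight of ten gaps stay within 0.3 kcal/mol; among the 116 pairs with a called gap in the gas phase the order is the same in the conductor-like model of toluene for 105, the other way round for none and too close to call for 11; this pair is one of those counted. Should a further pair of this class come up, what the gap is in the gas phase serves as the estimate in the conductor-like model of toluene, and eight of ten stay within 0.3 kcal/mol of that; a single barrier is another matter: its median move, 1.2 kcal/mol, is at least twice the gap's, 0.1 kcal/mol; these numbers leave aside how near the continuum model comes to the truth. This pair's gap moves by 0.0 kcal/mol, within the allowance of 0.3 kcal/mol; the trifluoromethyl member has the lower barrier in the gas phase and in the conductor-like model of toluene alike: the order holds.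

How often such an estimate holds was counted on some computed cases of the class; for further cases it may hold less often.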